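`o1[cH:9][cH:3][cH:4][cH:6]1.CO/[CH:1]=[CH:7]/C=O`

At the saddle point the reacting atoms C9, C3, C4, C6, C7 and C1 form a ring of six atoms, and every bond that changes lies in it. The diene `o1[cH:9][cH:3][cH:4][cH:6]1` offers the carbon chain that runs from C9 through C3 and C4 to C6, with the ring oxygen joining both ends. The alkene `CO/[CH:1]=[CH:7]/C=O` carries a methoxy group on C1 and a formyl group on C7. In the step `o1[cH:9][cH:3][cH:4][cH:6]1.CO/[CH:1]=[CH:7]/C=O>>CO[C@H:1]1[C@H:9]2O[C@H:6]([CH:4]=[CH:3]2)[C@@H:7]1C=O` two bonds form: C9-C1 closes at one end of the chain and C6-C7 closes at the other. C9-C3 drops to a single bond, C4-C6 drops to a single bond and C1-C7 drops to a single bond, while C3-C4 rises to a double bond. The product `CO[C@@H:1]1[C@@H:7](C=O)[C@H:6]2[CH:4]=[CH:3][C@@H:9]1O2` keeps the oxygen as a bridge between C9 and C6. The transition state is the endo one, with the alkene partner s-cis.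

How high is the saddle point above the two separate molecules, and what does each level make of it? The saddle point and the minima on both sides were optimised once; every other level is a single point on those structures. For all energies below, the level is B3LYP-D3(BJ)/def2-SVP in the gas phase and the energies are given in electronic energy, unless something else is named; a barrier is counted from the separated molecules. The geometry's own level yields a barrier in electronic energy above the separated molecules at B3LYP-D3(BJ)/def2-SVP in the gas phase that comes to 23.3 kcal/mol. Next in the list of levels comes a barrier in electronic energy above the separated molecules at B3LYP/def2-SVP//B3LYP-D3(BJ)/def2-SVP in the gas phase that comes to 32.5 kcal/mol. As for the part of the dispersion term, at B3LYP-D3(BJ)/def2-SVP, in electronic energy, the D3(BJ) dispersion term lowers the barrier, counted from the separated molecules, by 9.2 kcal/mol. With the next level the calculation finds a barrier in electronic energy above the separated molecules at M06-2X/6-31G(d)//B3LYP-D3(BJ)/def2-SVP in the gas phase that comes to 23.1 kcal/mol. In the triple-zeta basis set the result is a barrier in electronic energy above the separated molecules at M06-2X/def2-TZVP//B3LYP-D3(BJ)/def2-SVP in the gas phase that comes to 27.8 kcal/mol. The remaining level has a barrier in electronic energy above the separated molecules at ωB97M-V/def2-TZVP//B3LYP-D3(BJ)/def2-SVP in the gas phase that comes to 27.2 kcal/mol.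

On which side of the reactants does the product lie? The optimisation level returns a reaction energy of 3.1 kcal/mol in electronic energy between the separate, relaxed molecules of the two sides at B3LYP-D3(BJ)/def2-SVP in the gas phase. Then there is a reaction energy of 11.1 kcal/mol in electronic energy between the separate, relaxed molecules of the two sides at B3LYP/def2-SVP//B3LYP-D3(BJ)/def2-SVP in the gas phase. The single points continue with a reaction energy of -4.6 kcal/mol in electronic energy between the separate, relaxed molecules of the two sides at M06-2X/6-31G(d)//B3LYP-D3(BJ)/def2-SVP in the gas phase. After it stands a reaction energy of 1.1 kcal/mol in electronic energy between the separate, relaxed molecules of the two sides at M06-2X/def2-TZVP//B3LYP-D3(BJ)/def2-SVP in the gas phase. The series closes with a reaction energy of -2.9 kcal/mol in electronic energy between the separate, relaxed molecules of the two sides at ωB97M-V/def2-TZVP//B3LYP-D3(BJ)/def2-SVP in the gas phase.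

How far does each barrier stand from that of the geometry's own level? In electronic energy in the gas phase, the change from B3LYP-D3(BJ)/def2-SVP to M06-2X/6-31G(d)//B3LYP-D3(BJ)/def2-SVP moves the barrier, counted from the separated molecules, by 0.1 kcal/mol, which counts as about the same. In electronic energy in the gas phase, the change from B3LYP-D3(BJ)/def2-SVP to M06-2X/def2-TZVP//B3LYP-D3(BJ)/def2-SVP raises the barrier, counted from the separated molecules, by 4.5 kcal/mol. In electronic energy in the gas phase, the change from B3LYP-D3(BJ)/def2-SVP to ωB97M-V/def2-TZVP//B3LYP-D3(BJ)/def2-SVP raises the barrier, counted from the separated molecules, by 3.9 kcal/mol.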